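A: This molecule strings a benzene ring, a cyclohexane ring and an imidazole ring in a line: `n1c[n:6]([C@H:4]2[CH2:8][CH2:7][CH2:2][CH2:1][C@@H:3]2[O:5]c2ccc([N+]([O-])=O)cc2)cc1`. The benzene ring carries a nitro group at one end and the oxygen O5 at the opposite end. O5 links that ring to C3 of the cyclohexane. The neighbouring ring carbon, C4, is bonded directly to N6, a nitrogen of the imidazole, whose other ring nitrogen stays free of any substituent.

B: Which part of all this moves?

A: The step is a cyclohexane ring moving out of its chair.

B: Then the atoms in play run C3-C1-C2-C7-C8-C4, and the bond C3-C4 closes the ring. The aryl ether and the imidazole ride on those adjacent carbons, while C1, C2, C7 and C8 are plain methylene groups. The drawing fixes the configuration at C3 and C4 and leaves the shape of the ring open. How do O5 and N6 sit at the start? What shape does the ring reach? How deep does it pucker along the way? What does the climb cost, and what does the return cost?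

A: The energies and geometries were obtained with the neural network potential OrbMol v2.

B: Begin with the substituents and the ring.

A: In the chair, O5 on C3 is equatorial and N6 on C4 is equatorial. A chair stands at the start and a twist-boat at the end. The ring's puckering amplitude goes from 0.58 Å in the chair to 0.59 Å at the top of the barrier and to 0.79 Å in the twist-boat.

B: The potential imitates ωB97M-V with def2-TZVPD.

A: Now for the energies.

B: Gas-phase electronic energy is meant, measured from the first minimum.

A: The ring crosses a 10.4 kcal/mol barrier.

B: The barrier belongs to a single initial conformer.

A: The step ends 5.1 kcal/mol above its start. The twist-boat sits behind a return barrier of 5.3 kcal/mol.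

B: Other ways out of this chair, and the other chair, were not computed.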